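Let me start with what is common. Both paths begin from the same two molecules, the nitrile oxide `[O-:5][N+:8]#[C:9]c1cccc(F)c1` and the alkyne `C[C:3]#[C:6]C(F)(F)F`. I read the atoms one at a time. In the nitrile oxide the aryl ring carries C9, C9 is bound to N8, and N8 is bound to O5. That is a chain of three atoms with a carbon end and an oxygen end. In the alkyne, C3 carries the methyl group, C6 carries the trifluoromethyl group, and a triple bond joins them. Each path ties the two ends of the chain to the two alkyne carbons. Each product is a five-membered ring with oxygen and nitrogen side by side. Two bonds form on each path, and nothing is drawn as breaking.

Now the fork. Which alkyne carbon does C9 bond to? There are two answers, and O5 takes the other carbon in each. Path 2 is drawn as `Fc1cccc([C:9]#[N+:8][O-:5])c1.C[C:3]#[C:6]C(F)(F)F>>C[c:3]1[o:5][n:8][c:9](-c2cccc(F)c2)[c:6]1C(F)(F)F`. Here C9-C6 forms and O5-C3 forms. The product is `C[c:3]1[o:5][n:8][c:9](-c2cccc(F)c2)[c:6]1C(F)(F)F`. I walk round its ring: O5, N8, C9, C6, C3, and back to O5. The methyl group stands on the ring carbon bound to oxygen, and the trifluoromethyl group stands on the carbon next to C9. Path 1 swaps the pairing, as drawn in `Fc1cccc([C:9]#[N+:8][O-:5])c1.C[C:3]#[C:6]C(F)(F)F>>C[c:3]1[c:9](-c2cccc(F)c2)[n:8][o:5][c:6]1C(F)(F)F`. Here C9-C3 forms and O5-C6 forms. The product is `C[c:3]1[c:9](-c2cccc(F)c2)[n:8][o:5][c:6]1C(F)(F)F`. Its ring runs O5, N8, C9, C3, C6, and back to O5. Now the trifluoromethyl group stands on the ring carbon bound to oxygen, and the methyl group stands next to C9.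

I have three questions. How long are the forming bonds at each transition state? How high is each barrier? What separates the two transition states?

Lengths come next. On both paths the reacting atoms form a ring of five atoms at the transition state. The optimised structure of path 2 has 2.31 Å for C9-C6 and 2.24 Å for O5-C3 at the transition state of path 2. The structure of path 1 has 2.26 Å for C9-C3 and 2.23 Å for O5-C6 at the transition state of path 1.

Now the heights. For these, unless something else is named, barriers are counted from the separated molecules and given in electronic energy, in the gas phase, at ωB97M-V/def2-TZVP//B3LYP-D3(BJ)/def2-SVP. I set the two saddle points side by side: from path 2 to path 1 the barrier in electronic energy above the separated molecules at ωB97M-V/def2-TZVP//B3LYP-D3(BJ)/def2-SVP in the gas phase goes up by 3.1 kcal/mol, from 12.4 kcal/mol to 15.5 kcal/mol. With that gap in hand, path 2 is favoured over path 1, of the paths computed.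

What separates the two transition states? I turn to progress, which I gauge by bond order, and the bond orders are of Wiberg's kind, in the IAO basis, at B3LYP-D3(BJ)/def2-SVP. Which new bond has come further on each path? For one path, C9-C6 and O5-C3 are about equally far along at the transition state of path 2. For the other, C9-C3 and O5-C6 are about equally far along at the transition state of path 1. Where on the path do the saddle points stand? In the calculation, the transition state is early in both paths. Set side by side, the two paths are about the same in the mean share of their change in bond order that the two forming bonds have made and the synchronicity, all at the transition state.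

The two products differ in where the methyl and trifluoromethyl groups stand on the ring. I compare the two ends of the paths. The reaction energy in electronic energy between the separate, relaxed molecules of the two sides at ωB97M-V/def2-TZVP//B3LYP-D3(BJ)/def2-SVP in the gas phase on path 1, -81.4 kcal/mol, is higher than that on path 2, -87.8 kcal/mol. One look back at the barriers remains. The barrier in electronic energy above the separated molecules at B3LYP-D3(BJ)/def2-SVP in the gas phase on path 2, 8.2 kcal/mol, is lower than that on path 1, 12.2 kcal/mol.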